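`C#[C:1][CH:7](C)[N:9](C)[C:8](C)=O`

Four atoms make up the ring at the saddle point of this step: C1, C7, N9 and C8. Here is the reaction as drawn: `C#[C:1][CH:7](C)[N:9](C)[C:8](C)=O>>C/[N:9]=[CH:7]\C.C#[C:1][C:8](C)=O`.

Read the left side with me. C7 carries a methyl group, the alkyne carbon C1 and the nitrogen N9. N9 in turn carries a methyl group and the carbonyl carbon C8, and C8 has its own methyl group and its oxygen. Now look at the right side. What has happened to those four atoms? C8-C1 forms. C7-C1 breaks, N9-C8 breaks, and C7-N9 rises to a double bond. One molecule goes in and two come out.

You have one set of geometries to work with. The saddle point and the minima on both sides were optimised at B3LYP-D3(BJ)/def2-SVP, and every other level in this case is a single point on those geometries. Three questions are open. How high is the barrier at the geometry's own level? How much does that number differ at the other levels? What part does the dispersion term play in it?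

Now the energies. What follows is electronic energy at B3LYP-D3(BJ)/def2-SVP in the gas phase wherever nothing else is named, with each barrier counted from the minimum at the reactant end of the path.

How high is the barrier? The calculation gives a 79.1 kcal/mol barrier in electronic energy above the minimum at the reactant end of the path at B3LYP-D3(BJ)/def2-SVP in the gas phase. And the reaction energy? You find a 30.2 kcal/mol reaction energy in electronic energy between the minima at the two ends of the path at B3LYP-D3(BJ)/def2-SVP in the gas phase.

Keep the saddle point and the two minima as they stand, and turn to the next level. What barrier do you get? This single point comes to an 80.9 kcal/mol barrier in electronic energy above the minimum at the reactant end of the path at B3LYP/def2-SVP//B3LYP-D3(BJ)/def2-SVP in the gas phase. For the reaction energy it gives a 27.8 kcal/mol reaction energy in electronic energy between the minima at the two ends of the path at B3LYP/def2-SVP//B3LYP-D3(BJ)/def2-SVP in the gas phase. What does the dispersion term do to the barrier? At B3LYP-D3(BJ)/def2-SVP, in electronic energy, the D3(BJ) dispersion term lowers the barrier, counted from the minimum at the reactant end of the path, by 1.8 kcal/mol.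

Stay with the same geometries for the last level. What is the barrier this time? This single point yields an 80.8 kcal/mol barrier in electronic energy above the minimum at the reactant end of the path at M06-2X/def2-TZVP//B3LYP-D3(BJ)/def2-SVP in the gas phase. The reaction energy comes to a 32.0 kcal/mol reaction energy in electronic energy between the minima at the two ends of the path at M06-2X/def2-TZVP//B3LYP-D3(BJ)/def2-SVP in the gas phase. And the shift in the barrier? In electronic energy in the gas phase, the change from B3LYP-D3(BJ)/def2-SVP to M06-2X/def2-TZVP//B3LYP-D3(BJ)/def2-SVP raises the barrier, counted from the minimum at the reactant end of the path, by 1.6 kcal/mol.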